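`CC(C)/[CH:7]=[S+:8]/[O-:6].Brc1ccc([CH:4]=[CH2:5])cc1`

An isopropyl group and one hydrogen sit on C7, the carbon of the sulfine in `CC(C)/[CH:7]=[S+:8]/[O-:6].Brc1ccc([CH:4]=[CH2:5])cc1>>CC(C)[C@H:7]1[S:8][O:6][C@@H:4](c2ccc(Br)cc2)[CH2:5]1`. C7 is doubly bonded to S8, which carries a formal positive charge, and S8 holds O6, which carries a formal negative charge. In the alkene `[CH2:5]=[CH:4]c1ccc(Br)cc1`, a para-bromophenyl ring sits on C4, while C5 is a methylene end with no substituent. The step drawn here, read from left to right, is a 1,3-dipolar cycloaddition of a sulfine (a thiocarbonyl oxide) to an alkene.

As drawn, two bonds form: C7-C5, which joins the carbon of the sulfine to the methylene end, and O6-C4, which joins the oxygen to the carbon bearing the aryl ring. C5-C4 drops to a single bond, and so does C7-S8. The isopropyl group thus stays on C7 and the aryl ring on C4, and these two carbons are linked through C5 on one side and through O6 and S8 on the other. The product `CC(C)[C@@H:7]1[CH2:5][C@H:4](c2ccc(Br)cc2)[O:6][S:8]1` holds a five-membered ring, with S8 bonded to O6. In the calculation the transition state of this path is endo, and there the reacting atoms form a ring of five. The path runs in one stage. What the drawing leaves open is the place of the transition state on the path and the sequence in which the two new bonds change.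

Two conventions apply from here on. By bond order is meant the Wiberg bond order in the IAO basis. Barriers are counted from the complex of the two partners; unless something else is named they are given in electronic energy, in the gas phase, at B3LYP-D3(BJ)/def2-SVP.

The pairs of atoms to watch are C7 with C5 and O6 with C4. 25% into the stretch of the path in which the bonds change, the electronic energy at B3LYP-D3(BJ)/def2-SVP in the gas phase stands at 12.4 kcal/mol above the complex of the two partners; C7-C5 is 2.33 Å long (bond order 0.23), O6-C4 is 2.59 Å long (0.11).

Where does the transition state lie? The transition state lies at 38% of the stretch of the path in which the bonds change, and judged by how far the bond changes have come, the transition state is early.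

How high is the transition state? The calculation gives a barrier of 14.0 kcal/mol in electronic energy above the complex of the two partners at B3LYP-D3(BJ)/def2-SVP in the gas phase. Beside it stands a barrier of 22.3 kcal/mol in electronic energy above the complex of the two partners at ωB97M-V/def2-TZVP//B3LYP-D3(BJ)/def2-SVP in the gas phase.

Which of the two new bonds has come further at the transition state? C7-C5 is further along than O6-C4 at the transition state.

And do the two new bonds change together or one after the other? Along the path C7-C5 changes before O6-C4. C7-C5 is half changed at 40% of the stretch of the path in which the bonds change, and O6-C4 is half changed at 70% of that stretch.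

Next, the atoms to look at are once more C7 and C5, then O6 and C4. 75% into the stretch of the path in which the bonds change, the electronic energy at B3LYP-D3(BJ)/def2-SVP in the gas phase stands at 3.2 kcal/mol below the complex of the two partners; C7-C5 is 1.60 Å long (bond order 0.94), O6-C4 is 2.02 Å long (0.55).

The point at 75% of that stretch is not the path's end: its energy stands 30.1 kcal/mol above the minimum at the product end of the path. The calculation places the whole step at a -33.3 kcal/mol reaction energy in electronic energy between the minima at the two ends of the path at B3LYP-D3(BJ)/def2-SVP in the gas phase. Oxidised sulfur needs a larger basis than def2-SVP. With the geometries unchanged, a better level, ωB97M-V/def2-TZVP, gives this step a reaction energy of -29.0 kcal/mol.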